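`C[NH:4][C:7](=O)[CH:8](C)C`

Let's start with the ring of four reacting atoms at the saddle point: N4, H4, C8 and C7. Here is the reaction that holds this ring: `C[NH:4][C:7](=O)[CH:8](C)C>>C[N:4]=[C:7]=O.C[CH2:8]C`. A carbon-hydrogen bond forms, a carbon-carbon bond breaks, a hydrogen-nitrogen bond breaks and a carbon-nitrogen single bond becomes a double bond: this pattern the step shares with the other members of its class, steps that start from one molecule, all from two public data sets, all recomputed at one level. For the class it counts which bonds change and which of them share an atom, nothing else in the molecule; no member has more than 9 non-hydrogen atoms.

What do you have on the left? One molecule, `C[NH:4][C:7](=O)[CH:8](C)C`, a secondary amide. Its nitrogen, N4, bears a methyl group and the hydrogen H4. Its carbonyl carbon, C7, bears the oxygen and is joined to N4 and to C8. C8 bears two methyl groups and one hydrogen of its own.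

Now read across the arrow and take H4. Where does it end up? On C8: C8-H4 forms and N4-H4 breaks. And what happens to the carbon skeleton? C7-C8 breaks, which splits the one molecule in two, and N4-C7 rises to a double bond.

What is new on the right? You now have two molecules. One is methyl isocyanate, `C[N:4]=[C:7]=O`, in which C7 carries a double bond on each side and N4 bears a methyl group alone. The other is propane, `C[CH2:8]C`, in which C8 has the former H4 where C7 stood.

In this class one molecule passes through the saddle point; its barriers here are measured from the minimum at the reactant end of the path, at B3LYP-D3(BJ)/def2-SVP, on that level's own geometries and harmonic frequencies, the gas ideal at 1 atm, 298.15 K. Three terms lead from the electronic barrier to the free energy of activation: zero-point energy, thermal enthalpy, and minus the temperature times the entropy, each as a change. This step has an electronic barrier of 83.3 kcal/mol; in free energy it stands at 76.8 kcal/mol: a correction of -6.5 kcal/mol. The entropy term alone comes to -1.0 kcal/mol: a single molecule keeps its translation and nearly all its rotation on the way to the saddle point. Over 163 counted steps of the class: a median correction of -5.2 kcal/mol, -7.4 kcal/mol to -3.5 kcal/mol for four in five; this step's correction lies inside that range. With 5.2 kcal/mol taken off, the electronic barrier met the barrier in free energy within 2.2 kcal/mol in at least four of five counted steps; the same serves for a further step of the class. Here: 83.3 kcal/mol less 5.2 kcal/mol leaves 78.1 kcal/mol, against 76.8 kcal/mol computed: 1.3 kcal/mol apart, inside the margin.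

How often such an estimate holds was counted on some computed cases of the class; for further cases it may hold less often.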